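Note to self, the step as drawn: `O=C(C[N:3]1C[C@H](NCC1)C)N1c2ccccc2CC1.C[CH2:7][Br:6]>>C[C@@H]1C[N@+:3](CC(=O)N2CCc3ccccc32)([CH2:7]C)CCN1.[Br-:6]`. N3 is a ring nitrogen carrying three carbons: two ring methylenes and a side-chain methylene next to an amide carbonyl. C7 is a methylene carbon with a methyl group and Br6 on it. Both reactants are neutral. In the product N3 bears a formal positive charge and an ethyl group, and Br6 stands alone as bromide. N3-C7 forms and C7-Br6 breaks. The drawing shows a substitution of halide by a tertiary amine.

What should this cost, going by the structures alone? The forecaster reasoned that the lone pair on N3 would attack C7 from the back. It argued that two neutral partners would have to separate into opposite charges with nothing around them to help. The forecaster thought the carbonyl would pull some electron density away from N3. It expected the groups on N3 to press against the methyl group at the five-coordinate carbon. The forecaster concluded that the step should be uphill, so the transition state should be late. The carbon-bromine bond should then be strongly stretched at the transition state. The forming bond to nitrogen should be fairly advanced but long. For the barrier, the forecaster expected a small free energy correction on top of the electronic cost.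

Now the geometry, beginning with the bond that breaks. For C7-Br6 the calculation finds a C7-Br6 length of 1.96 Å at the path's start and a C7-Br6 distance of 2.56 Å at the transition state. The forecast of 2.52 Å for C7-Br6 lay 0.04 Å too short.

On the nitrogen side, the optimised structures show N3-C7 at 2.01 Å in the transition structure and an N3-C7 distance of 1.52 Å at the path's end. The blind guess of 2.05 Å for N3-C7 in the transition state turned out 0.04 Å too long.

How far has each bond changed at the saddle point? The charges and the Wiberg bond orders are from GFN2-xTB. The two bonds show an N3-C7 bond order of 0.35 in the transition state and a C7-Br6 bond order of 0.51.

Which partner gives electrons? The substrate has given up charge at the saddle point, and the bromoethane has taken up charge at the saddle point.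

Last question: how high is it? The neural network potential OrbMol v2 provided the energies and coordinates. Energies are gas-phase free energy (low modes after Grimme, 298 K, 1 atm), counted from the partners' complex, except where stated. For this step the calculation yields a barrier that comes to 31.3 kcal/mol. The blind forecast of 24.0 kcal/mol for the barrier came out 7.3 kcal/mol too low. One starting conformer stands behind the barrier. The potential stands in for ωB97M-V/def2-TZVPD.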